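Look at what sits on and next to the reacting atoms in the reaction as drawn: `[CH3:4][OH:5].CC(C)[CH:3]=[O:8]>>[CH2:4]=[O:5].CC(C)[CH2:3][OH:8]`. The step drawn here, read from left to right, is an uncatalysed transfer of two hydrogens from an alcohol to a carbonyl group. What does the alcohol bring? On the left you have methanol, `[CH3:4][OH:5]`. Its one carbon, C4, bears three hydrogens and the oxygen O5, and one of those hydrogens is called H4 here. O5 is bonded to C4 and to the hydroxyl hydrogen H5. And the other molecule? That is isobutyraldehyde, `CC(C)[CH:3]=[O:8]`, with its carbonyl group at C3 and O8. C3 bears one hydrogen and an isopropyl group, with its two methyl groups, and you can see that O8 is bonded to C3 alone, through a double bond, and bears no hydrogen.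

Which bonds change? Take the two named hydrogens in turn, and compare their neighbours on the two sides of the arrow. H4 is bonded to C4 on the left and to C3 on the right, so H4-C4 breaks and H4-C3 forms. H5 is bonded to O5 on the left and to O8 on the right, so O5-H5 breaks and H5-O8 forms. What becomes of the two carbon-oxygen bonds? C4-O5 rises to a double bond, and C3-O8 drops to a single bond. Does any bond join the carbon skeletons of the two molecules? No: C3 and C4 stand unbonded on both sides of the arrow. The isopropyl group on C3 and the two unnamed hydrogens on C4 stay as drawn.

What stands on the right? You find formaldehyde, `[CH2:4]=[O:5]`, with a new carbonyl group at C4 and O5, and isobutanol, `CC(C)[CH2:3][OH:8]`, with a new hydroxyl group at O8 and two hydrogens on C3.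

Both barriers count from the separated molecules, at B3LYP-D3(BJ)/def2-SVP, with geometries and harmonic frequencies of that level, as ideal gases at 298.15 K and 1 atm each; in this class two molecules meet at the saddle point. From electronic to Gibbs free energy a barrier adds three changes: zero-point energy, thermal enthalpy, and entropy times minus the temperature. In electronic energy 22.3 kcal/mol, in free energy 31.8 kcal/mol: this reaction's correction comes to +9.5 kcal/mol. Two molecules become one unit at the saddle point, so free motion turns into vibration: the entropy term alone comes to +12.9 kcal/mol. 91 reactions counted for the class: a median correction of +9.7 kcal/mol, four in five between +8.9 kcal/mol and +10.4 kcal/mol; here it lies inside that range. Among these reactions a correction of +9.7 kcal/mol brought the electronic barrier to the one in free energy, within a margin of 0.8 kcal/mol, in at least four cases in five. For this reaction the sum is 32.0 kcal/mol, the computed barrier 31.8 kcal/mol: a gap of 0.2 kcal/mol, inside the margin. With the geometries unchanged, a better level, ωB97M-V/def2-TZVP, gives this step an electronic barrier of 30.5 kcal/mol.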